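Trace the step `O=[C:6]=[C:5](F)F.Cl[C:4]#[CH:9]>>O=[C:6]1[C:5](F)(F)[C:4](Cl)=[CH:9]1` along its path, from the two starting molecules to the four-membered ring, and state which bonds change, in what sequence and over what barrier.

The step drawn here, read from left to right, is a [2+2] cycloaddition of a ketene with an alkyne to a cyclobutenone.

At the reactant end there are two separate molecules. The ketene `O=[C:6]=[C:5](F)F` is a chain of oxygen, C6 and C5: C6 carries one double bond to oxygen and another to C5, and C5 carries both fluorines. The alkyne `Cl[C:4]#[CH:9]` has a triple bond between C4 and C9, with chlorine on C4 and hydrogen on C9.

The product `O=[C:6]1[C:5](F)(F)[C:4](Cl)=[CH:9]1` joins these four carbons in one ring. C6 is bonded to C5 and to C9, and it keeps its double bond to oxygen. C5 is bonded to C6 and to C4, and it keeps both fluorines. C4 keeps the chlorine, and C9 keeps the hydrogen.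

Reading the two sides against each other, two bonds form, C5-C4 and C6-C9. C5-C6 drops to a single bond. C9-C4 is drawn triple on the left and double on the right. The drawing alone leaves the path open, so the calculation has to supply the rest.

Two conventions come in here. What follows is electronic energy at B3LYP-D3(BJ)/def2-SVP in the gas phase wherever nothing else is named, with each barrier counted from the complex of the two partners. The bond orders are of Wiberg's kind, in the IAO basis.

Where does the transition state lie? The transition state lies at 15% of the stretch of the path in which the bonds change. At this saddle point, look at C5 and C4 and at C6 and C9: at 15% of the stretch of the path in which the bonds change the electronic energy at B3LYP-D3(BJ)/def2-SVP in the gas phase is 8.8 kcal/mol above the complex of the two partners, with C5-C4 at 2.90 Å (bond order 0.08), C6-C9 at 1.96 Å (0.36).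

How high is the climb to this saddle point? The calculation finds a barrier in electronic energy above the complex of the two partners at B3LYP-D3(BJ)/def2-SVP in the gas phase that comes to 8.8 kcal/mol. Beside it stands a barrier in electronic energy above the complex of the two partners at ωB97M-V/def2-TZVP//B3LYP-D3(BJ)/def2-SVP in the gas phase that comes to 13.2 kcal/mol.

How far have the bond changes come at this saddle point? Judged by how far the bond changes have come at the transition state, 21% on average (under 40% early, over 60% late), the transition state is early; the per cent of the stretch says where it lies on the way, which is another measure.

Which of the two new bonds has come further there? C6-C9 is further along than C5-C4 at the transition state.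

Do the two new bonds change together or one after the other? Along the path C6-C9 changes before C5-C4.

Where along the path does each new bond stand at the middle of its change? C6-C9 reaches half of its change at 20% of the stretch of the path in which the bonds change, and C5-C4 reaches half of its change at 59% of that stretch.

Over the whole path, the path runs in two stages through a single transition state, with no minimum between them.

Now look at C5 and C4, the pair that closes the ring, and at C6 and C9 beside them: at 75% of the stretch of the path in which the bonds change the electronic energy at B3LYP-D3(BJ)/def2-SVP in the gas phase is 21.9 kcal/mol below the complex of the two partners, with C5-C4 at 2.05 Å (bond order 0.63), C6-C9 at 1.49 Å (0.98).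

The point at 75% of that stretch is not the path's end: its energy stands 52.5 kcal/mol above the minimum at the product end of the path. The calculation gives a reaction energy in electronic energy between the minima at the two ends of the path at B3LYP-D3(BJ)/def2-SVP in the gas phase that comes to -74.4 kcal/mol.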